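Look at what hangs on each reacting atom. In `COC(=O)[N-:8][N+:3](C)=[CH2:1]`, C1 is a bare methylene end on N3, N3 carries a methyl group and the formal positive charge, and N8 carries the formal negative charge and a methyl carbamate group. In `COC(=O)C[C:5]#[CH:6]`, C6 is the terminal alkyne carbon with its one hydrogen, and C5 carries a methylene that leads on to a methyl ester group. The alkyne therefore has two different ends, and the other partner can meet them in two ways. Either way the product holds a five-membered ring.

The substituted carbon at nitrogen path is `COC(=O)[N-:8][N+:3](C)=[CH2:1].COC(=O)C[C:5]#[CH:6]>>COC(=O)C[C:5]1=[CH:6][CH2:1][N:3](C)[N:8]1C(=O)OC`: here C1-C6 and N8-C5 form. The substituted carbon at carbon path is `COC(=O)[N-:8][N+:3](C)=[CH2:1].COC(=O)C[C:5]#[CH:6]>>COC(=O)C[C:5]1=[CH:6][N:8](C(=O)OC)[N:3](C)[CH2:1]1`: here C1-C5 and N8-C6 form. On both paths C1-N3 drops to a single bond, and C5-C6 drops to a double bond.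

The forecaster reasoned that N8 would be the nucleophilic end of the dipole and that C1 would be the electrophilic end. It reasoned that the alkyl substituent on C5 would push electron density toward the far end and, mistakenly, that this would leave C6 the more electrophilic alkyne carbon, when such a push would make C6 the more nucleophilic one. On that premise, the forecaster thought that pairing N8 with C6 and C1 with C5 would be the natural match. The forecaster argued that N8 with its carbamate group would form its new bond to the unencumbered C6 more easily than to C5. It reasoned that the small methylene end C1 would tolerate the substituted carbon. The forecaster expected that the substituted carbon at carbon path would have the lower barrier. It judged that the electronic bias would be moderate, and it guessed a size for the gap.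

Here the level is ωB97M-V/def2-TZVP//B3LYP-D3(BJ)/def2-SVP in the gas phase, energies are told in electronic energy and a barrier is measured from the separated molecules, save where something else is named. Now the two barriers. The blind forecast that the substituted carbon at carbon path would have the lower barrier does not hold: the barrier in electronic energy above the separated molecules at ωB97M-V/def2-TZVP//B3LYP-D3(BJ)/def2-SVP in the gas phase on the substituted carbon at carbon path, 4.8 kcal/mol, is higher than that on the substituted carbon at nitrogen path, 3.0 kcal/mol. The size of the gap comes next: the blind forecast of 2.5 kcal/mol for the gap by which the substituted carbon at carbon path would lie below the other, both barriers taken in electronic energy above the separated molecules at ωB97M-V/def2-TZVP//B3LYP-D3(BJ)/def2-SVP in the gas phase, came out 4.3 kcal/mol too large. Set side by side, the barrier in electronic energy above the separated molecules at ωB97M-V/def2-TZVP//B3LYP-D3(BJ)/def2-SVP in the gas phase of the substituted carbon at nitrogen path lies 1.8 kcal/mol below that of the substituted carbon at carbon path. The substituted carbon at nitrogen path is favoured over the substituted carbon at carbon path, of the paths computed.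

What do the two transition states look like? Bond orders are Wiberg bond orders in the IAO basis and charges are IAO charges, at B3LYP-D3(BJ)/def2-SVP. The transition state is early in both paths. Start with the new bonds. C1-C6 stands at 30% of its change in bond order at the transition state of the substituted carbon at nitrogen path, and N8-C5 stands at 20% of its change in bond order. Turning to the other ring closure, C1-C5 stands at 27% of its change in bond order at the transition state of the substituted carbon at carbon path, and N8-C6 stands at 24% of its change in bond order. At the transition state of the substituted carbon at carbon path, C1-C5 and N8-C6 are about equally far along.

Next, the charges on the atoms of the dipole. The charge on C1 at the transition state of the substituted carbon at carbon path, -0.16 e, and that at the transition state of the substituted carbon at nitrogen path, -0.15 e, are about the same. The charge on N8 at the transition state of the substituted carbon at nitrogen path, -0.33 e, is more negative than that at the transition state of the substituted carbon at carbon path, -0.30 e. The alkyne carbons show -0.27 e on C6 at the transition state of the substituted carbon at nitrogen path and 0.03 e on C5. The other path has -0.16 e on C6 at the transition state of the substituted carbon at carbon path and -0.10 e on C5.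

Then the two ring products. The reaction energy in electronic energy between the separate, relaxed molecules of the two sides at ωB97M-V/def2-TZVP//B3LYP-D3(BJ)/def2-SVP in the gas phase on the substituted carbon at nitrogen path, -71.1 kcal/mol, is lower than that on the substituted carbon at carbon path, -69.4 kcal/mol.

The two barriers once more. The barrier in electronic energy above the separated molecules at B3LYP-D3(BJ)/def2-SVP in the gas phase on the substituted carbon at nitrogen path, -3.5 kcal/mol, is lower than that on the substituted carbon at carbon path, -0.8 kcal/mol.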